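`[H]/[N:9]=[C:1](\C)N(N)[CH2:5][CH2:3][OH:6]`

What has to happen to the bonds? Two bonds are made: C5-C1 forms, and N9-H6 forms. Two are given up: C5-C3 breaks, and O6-H6 breaks. The reactant is `[H]/[N:9]=[C:1](\C)N(N)[CH2:5][CH2:3][OH:6]`. In it the imine carbon C1 carries a methyl group and a nitrogen that bears an amino group, and this nitrogen is joined to C5. From C5 the chain goes on through C3 to the hydroxyl oxygen O6, which holds H6. The products are `C[C:1]1([NH2:9])N(N)[CH2:5]1` and `[O:6]=[CH2:3]`. C1 and C5 are both bonded to the same nitrogen, so the new bond between them closes a ring of three atoms. C3 and O6 leave as formaldehyde, and C3-O6 rises to a double bond. C1-N9 drops to a single bond. The reacting atoms C1, N9, H6, O6, C3 and C5 make up a ring of six atoms at the transition state.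

A drawing says what changes and says nothing of when or at what cost. How many stages does the path have? Where on it does the transition state lie? How high is it? Which of the four bonds has come further there?

Before any answer, the terms must be fixed. For the bonds, by bond order is meant the Wiberg bond order in the IAO basis. For the energies, what follows is electronic energy at B3LYP-D3(BJ)/def2-SVP in the gas phase wherever nothing else is named, with each barrier counted from the minimum at the reactant end of the path.

On the number of stages, the calculation gives a plain answer: the path has a single stage.

Now to the reactant side of the path. The things to look at are the hydrogen H6 between its two heavy atoms and the carbon C5 between its two carbon partners. According to the calculation, 24% into the stretch of the path in which the bonds change, the electronic energy at B3LYP-D3(BJ)/def2-SVP in the gas phase stands at 24.4 kcal/mol above the minimum at the reactant end of the path; C5-C1 is 2.20 Å long (bond order 0.04), N9-H6 is 1.71 Å long (0.12), C5-C3 is 1.66 Å long (0.95), O6-H6 is 0.98 Å long (0.75).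

Where is the top? The calculation finds that the transition state lies at 62% of the stretch of the path in which the bonds change. Measured by the bonds themselves, judged by how far the bond changes have come, the transition state is late.

How do the four changes stand against each other at that top? For the two bonds to H6, at the transition state, O6-H6 and N9-H6 are about equally far along. Set against the bond that closes the ring, at the transition state, C5-C1 is less advanced than N9-H6. Set against the bond that frees formaldehyde, at the transition state, C5-C3 is less advanced than O6-H6.

And the height? The calculation gives a 69.5 kcal/mol barrier in electronic energy above the minimum at the reactant end of the path at B3LYP-D3(BJ)/def2-SVP in the gas phase. A second method on the same geometry gives a 72.7 kcal/mol barrier in electronic energy above the minimum at the reactant end of the path at ωB97M-V/def2-TZVP//B3LYP-D3(BJ)/def2-SVP in the gas phase.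

What remains is the product side of the top. The same four distances are worth reading again, along with the energy there. In the calculation, 75% into the stretch of the path in which the bonds change, the electronic energy at B3LYP-D3(BJ)/def2-SVP in the gas phase stands at 64.6 kcal/mol above the minimum at the reactant end of the path; C5-C1 is 1.75 Å long (bond order 0.67), N9-H6 is 1.04 Å long (0.79), C5-C3 is 2.16 Å long (0.25), O6-H6 is 1.66 Å long (0.11).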